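`Fc1ccc([C:1]2=[C:9](Cl)[C:10](=[O:4])[C:5](=[O:8])[O:3]2)cc1>>[O+:8]#[C-:5].Fc1ccc([C:1](=[O:3])[C:9](Cl)=[C:10]=[O:4])cc1`

`CC(C)(C)O[C:1]1=[C:9](Cl)[C:10](=[O:4])[C:5](=[O:8])[O:3]1>>CC(C)(C)O[C:1]([C:9](Cl)=[C:10]=[O:4])=[O:3].[C-:5]#[O+:8]`

The pair shown is made of two reactions of a single class: from left to right as drawn, a loss of carbon monoxide from a furan-2,3-dione to an alpha-oxoketene each time.

The 4-fluorophenyl member and the tert-butoxy member both have one molecule on the left-hand side, a five-membered ring of C1, C9, C10, C5 and O3, and two molecules on the right-hand side. One of these two is carbon monoxide, made up of C5 and O8. The other is an open chain in which C1 is bonded to C9, C9 to C10 and C10 to O4, with O3 as a terminal oxygen on C1. Two bonds of the ring are gone on the right-hand side. O3-C5 breaks, so the ring is absent there; C5-C10 breaks, so C5 and O8 stand as a separate molecule. The right-hand side has no bond between atoms that are unbonded on the left-hand side. Its new features are bond multiplicities: O3-C1 rises to a double bond, C10-C9 rises to a double bond, C5-O8 rises to a triple bond, and C9-C1 drops to a single bond. The changed group stands on C1 on both sides. In the 4-fluorophenyl member a carbon of the benzene ring is bonded to C1, and the fluorine stands opposite that carbon. In the tert-butoxy member an oxygen is bonded to C1, and this oxygen bears the tertiary butyl group. C1 is itself an atom whose bonds change, and it is bonded to O3, one end of the broken O3-C5 bond. C5 and C10 lie two bonds from C1.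

A reaction energy is, for both members, the difference between the separate, relaxed molecules of the two sides, left-hand side subtracted from right-hand side; the four numbers rest on the structures optimised in the gas phase; two reaction energies within 1.0 kcal/mol of each other are too close to call; otherwise the more negative one is named as the lower; the four reaction energies are electronic energies, computed at B3LYP-D3(BJ)/def2-SVP.

The 4-fluorophenyl member has a reaction energy of 29.0 kcal/mol in the gas phase, the tert-butoxy member one of 13.9 kcal/mol; the difference comes to 15.1 kcal/mol, and the lower value belongs to the tert-butoxy member.

For the reaction energy in a conductor-like polarizable continuum model of toluene the calculation returns 30.2 kcal/mol for the 4-fluorophenyl member and 15.9 kcal/mol for the tert-butoxy member; the difference comes to 14.3 kcal/mol, and the lower value belongs to the tert-butoxy member.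

The tert-butoxy member's reaction energy less the 4-fluorophenyl member's equals the energy of an exchange on paper, in which the tert-butoxy member's reaction runs forwards and the 4-fluorophenyl member's backwards.

Putting the conductor-like model of toluene in place of the gas phase shifts the 4-fluorophenyl member's reaction energy by +1.2 kcal/mol and the tert-butoxy member's by +2.0 kcal/mol; the difference reads -15.1 kcal/mol in the gas phase and -14.3 kcal/mol in the conductor-like model of toluene and so changes by 0.8 kcal/mol.

The count for this class covers 341 pairs built from 235 reactions: a pair's difference changes by a median of 0.2 kcal/mol, against 0.9 kcal/mol for a reaction energy alone, both as sizes; in eight pairs out of ten the change is 0.5 kcal/mol or less; a lower member is named in the gas phase in 196 pairs; in the conductor-like model of toluene that member stays lower in 190, gives way in none, and the call is too close in 6; that count includes this pair.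

If a further pair from the class is to be judged, the difference in the gas phase serves as the estimate in the conductor-like model of toluene, to within 0.5 kcal/mol eight times out of ten; the ranking is kept in 190 of 196 ranked pairs; single reaction energies are shifted at least twice as much, 0.9 kcal/mol against 0.2 kcal/mol in the median; the 0.5 kcal/mol reflects how the differences scatter, not how accurate the continuum model is.

Held against that rule, this pair's difference changes by 0.8 kcal/mol, outside the rule's 0.5 kcal/mol; the ranking is the same both times: the tert-butoxy member lies lower in the gas phase and in the conductor-like model of toluene.

How often such an estimate holds was counted on some computed cases of the class; for further cases it may hold less often.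

With the geometries unchanged, a better level, ωB97M-V/def2-TZVP, gives gas-phase reaction energies of +20.5 kcal/mol for the 4-fluorophenyl member and +7.3 kcal/mol for the tert-butoxy member.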